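Task: follow the step `FC(F)(F)c1ccc([C:3]#[N+:4][N-:9][C:1](c2ccccc2)=[O:2])cc1>>FC(F)(F)c1ccc(-[c:3]2[o:2][c:1](-c3ccccc3)[n:9][n:4]2)cc1` from the reactant end of its path to the product end, and state where its transition state lies and how high its barrier is.

Answer. The reactant `[O:2]=[C:1]([N-:9][N+:4]#[C:3]c1ccc(C(F)(F)F)cc1)c1ccccc1` is a chain with an aryl group at each carbon end. C3 carries a benzene ring with a trifluoromethyl group in the para position, and a triple bond joins C3 to N4 as drawn. N4 bears a formal positive charge. N9, its neighbour, bears a formal negative charge. N9 is also joined to C1, and C1 carries a phenyl group and a double bond to O2. On this side O2 has C1 as its one neighbour.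

The product `FC(F)(F)c1ccc(-[c:3]2[n:4][n:9][c:1](-c3ccccc3)[o:2]2)cc1` holds a five-membered ring with two nitrogens and one oxygen, and it carries no formal charges. Its ring atoms, in order, are C3, O2, C1, N9 and N4. O2 is now bonded to both C1 and C3. The substituted benzene ring stays on C3, and the phenyl group stays on C1. The one bond drawn as new is C3-O2, and the drawn structures show no bond that breaks. C3-N4 and C1-O2 are multiple bonds in the reactant and ring bonds in the product. N9-C1 is a single bond in the reactant and a ring bond in the product.

The step drawn here, read from left to right, is a ring closure of an N-acyl nitrile imine to a 1,3,4-oxadiazole.

For all that comes next, the level is B3LYP-D3(BJ)/def2-SVP in the gas phase and the energies are given in electronic energy, unless something else is named; a barrier is counted from the minimum at the reactant end of the path. Bond orders are Wiberg bond orders in the IAO basis.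

The atoms to read along the path are C3 and O2, the two ends of the new bond. At 25% of the stretch of the path in which the bonds change the electronic energy at B3LYP-D3(BJ)/def2-SVP in the gas phase is 6.2 kcal/mol above the minimum at the reactant end of the path, with C3-O2 at 2.36 Å (bond order 0.18).

Where does the transition state lie? The transition state comes at 30% of the stretch of the path in which the bonds change, and judged by how far the bond changes have come, the transition state is early.

How high is the barrier? The calculation gives a 6.3 kcal/mol barrier in electronic energy above the minimum at the reactant end of the path at B3LYP-D3(BJ)/def2-SVP in the gas phase. Beside it stands a 4.9 kcal/mol barrier in electronic energy above the minimum at the reactant end of the path at ωB97M-V/def2-TZVP//B3LYP-D3(BJ)/def2-SVP in the gas phase.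

The path runs in two stages through a single transition state, with no minimum between them.

At which point of the stretch has the new bond gone through half of its change? C3-O2 reaches half of its change at 63% of the stretch of the path in which the bonds change.

The pair to read again is C3 and O2. At 97% of the stretch of the path in which the bonds change the electronic energy at B3LYP-D3(BJ)/def2-SVP in the gas phase is 20.2 kcal/mol below the minimum at the reactant end of the path, with C3-O2 at 1.46 Å (bond order 1.00).

At 97% of that stretch the path is not yet at its end: the energy there lies 12.7 kcal/mol above the minimum at the product end of the path. The calculation assigns the step a reaction energy of -32.9 kcal/mol in electronic energy between the minima at the two ends of the path at B3LYP-D3(BJ)/def2-SVP in the gas phase. B3LYP-D3(BJ)/def2-SVP puts this step's reaction energy too high: on the same geometries ωB97M-V/def2-TZVP gives -42.0 kcal/mol.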